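On the left of `CC(C)(C)[C:4](=[O:7])[N-:3][N+:5]#[C:9]c1cccc(Cl)c1>>CC(C)(C)[c:4]1[o:7][c:9](-c2cccc(Cl)c2)[n:5][n:3]1`, C4 carries a carbon with three methyl groups, and C9 carries a phenyl ring with chlorine at a meta position.

As drawn, from left to right, this step is a ring closure of an N-acyl nitrile imine to a 1,3,4-oxadiazole.

What is the molecule on the left? It is an open chain. C4 is a carbonyl carbon, double-bonded to O7 and single-bonded to N3. N3 bears a formal negative charge and is also joined to N5. N5 bears a formal positive charge and is triple-bonded to C9.

What is the molecule on the right? It is a neutral molecule with a five-membered ring of two carbons, two nitrogens and one oxygen. The ring runs from O7 to C9, on to N5 and N3, then to C4 and back to O7. Neither nitrogen carries a formal charge here.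

Which bonds are new, and which are gone? C9-O7 is the new bond, and it closes the ring. No bond is gone.

What becomes of the bonds next to it? Drawn with localised double bonds, the ring has two of them, N3-C4 and C9-N5. N3-C4, single on the left, rises to a double bond. C4-O7 drops to a single bond. C9-N5, triple on the left, is double on the right.

What surrounds the two atoms of the new bond? On the left, O7 has C4 as its sole neighbour, and C9 has N5 and the phenyl ring. On the right, O7 stands between C4 and C9, and C9 has three neighbours: O7, N5 and the phenyl ring.

All energies are electronic energies in the gas phase; a reaction energy is the difference between the reactant and the product, each at its lowest located minimum; one set of geometries, optimised at B3LYP-D3(BJ)/def2-SVP, serves both levels.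

This step's reaction energy reads -39.4 kcal/mol at M06-2X/def2-TZVP and -43.2 kcal/mol at ωB97M-V/def2-TZVP; that is a shift of -3.8 kcal/mol.

Among the 134 steps counted for this class, the median shift is -3.3 kcal/mol, with eight of ten between -3.6 kcal/mol and -3.1 kcal/mol; not among those counted, this step lies under that span.

As to a further step of the class, the reaction energy at ωB97M-V/def2-TZVP is estimated as the one at M06-2X/def2-TZVP less 3.3 kcal/mol; 0.3 kcal/mol is the margin (how far that span reaches from its median); the margin tells how well the one level can stand in for the other in this class, not how accurate either is.

On this step: -39.4 kcal/mol less 3.3 kcal/mol gives -42.7 kcal/mol; the calculation at ωB97M-V/def2-TZVP has -43.2 kcal/mol; the difference, 0.5 kcal/mol, is outside the margin; the rule aside, 3.8 kcal/mol separates the value at M06-2X/def2-TZVP from the value at ωB97M-V/def2-TZVP.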